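The question: which bonds does this step change, and where does it stand within its class?

In `C[C:1]([CH3:5])=[C:8](C)[N-:6][N+:4]#[C:7]c1ccc(F)cc1>>C[C:1](=[CH2:5])/[C:8](C)=[N:6]\[N:4]=[CH:7]\c1ccc(F)cc1`, C5 is a methyl carbon on C1, C1 bears a second methyl group and a double bond to C8, C8 bears a third methyl group and N6, and C7, triply bonded to N4, carries a phenyl ring with fluorine para to C7.

The step drawn here, read from left to right, is a [1,6] shift of hydrogen from a methyl group, cis to the dipole on the far carbon of the vinyl group, to the nitrile carbon of an N-vinyl nitrile imine, giving an azine.

This shift is one of two rival steps of this nitrile imine, and this calculation does not show it to beat the other, ring closure to a 4H-pyrazole.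

C5 and C7 stand at the two ends of a chain of six atoms, joined in the sequence C5, C1, C8, N6, N4, C7. On the left, the nitrile imine carries a negative formal charge on N6 and a positive formal charge on N4. C7 bears no hydrogen there: its neighbours are N4 and one ring carbon. On the right, the azine is drawn free of formal charges. H5 passes from C5 to C7: the H5-C7 bond is new and the H5-C5 bond is gone. C5, a methyl carbon on the left, is a methylene end on the right, and C5-C1 rises to a double bond. C1-C8 drops to a single bond. C8-N6 rises to a double bond. N4-C7, a triple bond on the left, is a double bond on the right, where C7 bears the former H5, N4 and the ring.

All energies are electronic energies in the gas phase; the geometries come from B3LYP-D3(BJ)/def2-SVP and stay the same at both levels; reaction energies are differences between the reactant and the product, each at its lowest located minimum.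

This step's reaction energy reads -22.1 kcal/mol at B3LYP-D3(BJ)/def2-SVP and -30.4 kcal/mol at ωB97M-V/def2-TZVP; the shift is -8.3 kcal/mol.

In this class, with 99 steps counted, the median shift is -7.2 kcal/mol and eight of ten fall between -8.6 kcal/mol and -5.9 kcal/mol; this step is among those counted and lies inside that span.

As to a further step of the class, the reaction energy at ωB97M-V/def2-TZVP is estimated as the one at B3LYP-D3(BJ)/def2-SVP less 7.2 kcal/mol, give or take 1.4 kcal/mol (how far that span reaches from its median); what the margin covers is the shift's spread among the counted steps, not the error of either level.

Applied to this step, the rule turns -22.1 kcal/mol into -29.3 kcal/mol (less 7.2 kcal/mol); at ωB97M-V/def2-TZVP the calculation gives -30.4 kcal/mol; the two values lie 1.1 kcal/mol apart, inside the margin; without the median shift the two values lie 8.3 kcal/mol apart.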